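A: In `c12c3c(c(-c4ccccc4)nc1C(=O)NC2=O)[nH]c1[cH:1][c:3](OC)c(cc31)OC.[CH3:8]>>c12c(C(NC1=O)=O)c1c(N[C]3[C@@H:1]([C:3](OC)=C(OC)C=C13)[CH3:8])c(n2)-c1ccccc1` one bond has to be made, C1-C8, and none has to be broken.

B: What sits on the reacting atoms?

A: C8 is the methyl carbon and carries three hydrogens. C1 carries one hydrogen and stands between C3, which bears a methoxy group, and the ring-fusion carbon bonded to the ring nitrogen. The drawing shows an attack of a small carbon radical on a ring carbon of a six-membered aromatic ring.

B: And the ring bond C3-C1?

A: It turns into a single bond in the product as drawn. There, C3 sits in a carbon-carbon double bond to the other methoxy-bearing carbon, and the unpaired electron is drawn on the ring carbon bonded to C1 and to the nitrogen.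

B: How long is the forming bond at the transition state, and what does C3-C1 look like there?

A: The computation returns C1-C8 measuring 2.18 Å at the saddle and a C3-C1 distance of 1.41 Å at the transition state. Beside these stands a C3-C1 distance of 1.38 Å at the path's start. Opposite it stand a C3-C1 distance of 1.51 Å at the path's end and a C1-C8 distance of 1.54 Å at the product end.

B: What is the barrier, and where does the step finish?

A: Behind both geometries and energies stands OrbMol v2, which is a neural network potential. As for the energies, counting starts at the isolated molecules, with gas-phase electronic energy. This step has a barrier that comes to 8.4 kcal/mol. Next comes a -17.9 kcal/mol reaction energy between the isolated, relaxed molecules of both sides. The barrier is that of a single starting conformer. The potential approximates ωB97M-V with def2-TZVPD. To match DFT on like steps, the energy of the separated reactants was raised by four tenths of a kcal/mol.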